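`FC(F)(F)[N:8]1[C:4](c2ccccc2)=[CH:10][C:5](=[O:3])[C:7]1=[O:6]`

The trifluoromethyl group sits on N8, the phenyl ring sits on C4 next to it, and the two carbonyl carbons C5 and C7 stand side by side in the same ring: `FC(F)(F)[N:8]1[C:4](c2ccccc2)=[CH:10][C:5](=[O:3])[C:7]1=[O:6]>>FC(F)(F)/[N:8]=[C:4](\c1ccccc1)[CH:10]=[C:5]=[O:3].[C-:7]#[O+:6]`.

The step drawn here, read from left to right, is a loss of carbon monoxide from a pyrrole-2,3-dione to an imidoylketene.

The left side is one molecule, built on a five-membered ring of one nitrogen and four carbons. In that ring, C4 and C10 share the carbon-carbon double bond, and C10 carries the ring's one hydrogen. C5 is a ketone carbon with its oxygen O3. C7 carries O6 and is the carbon of the ring's amide carbonyl. C7 has exactly two bonds within the ring, and these are the two that are gone on the right: N8-C7 breaks and C7-C5 breaks. The drawing shows no bond between two atoms that were unbonded on the left.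

The right side is two molecules. One is carbon monoxide, made of C7 and O6 alone, drawn with a triple bond, a formal negative charge on C7 and a formal positive charge on O6. The other is the open chain `[O:3]=[C:5]=[CH:10]/[C:4](=[N:8]/C(F)(F)F)c1ccccc1`, in which the two ends of the old ring no longer meet. N8-C4 rises to a double bond, and N8 becomes an imine nitrogen. C10-C4 drops to a single bond. C5-C10 rises to a double bond, and C5 becomes the central carbon of the ketene, double-bonded on both sides.

The class is one in which one molecule becomes two; both reaction energies are differences between the separate, relaxed molecules of the two sides, product side less reactant side; geometries, harmonic frequencies and energies are all computed at B3LYP-D3(BJ)/def2-SVP in the gas phase; free energies are for ideal gases at 298.15 K, each species at 1 atm. A correction of -16.0 kcal/mol leads from this step's reaction energy of 29.6 kcal/mol in electronic energy to 13.6 kcal/mol in free energy. One molecule ends as two, so vibration has turned into free motion: the entropy term alone comes to -13.1 kcal/mol; the remaining -2.9 kcal/mol of the correction comes from zero-point energy and thermal enthalpy. Over all 8,144 computed steps in which one molecule becomes two, whatever their class, none larger than 24 non-hydrogen atoms, -15.1 kcal/mol is the median correction, and from -17.1 kcal/mol to -13.3 kcal/mol lie four in five; for a similar step of a class not counted here: take 15.1 kcal/mol off its electronic reaction energy; margin 2.0 kcal/mol. The margin is too narrow for some kinds of splitting, though, which take off about 18 kcal/mol. In this one class 226 steps are counted: median correction -16.5 kcal/mol, four fifths of them between -17.0 kcal/mol and -15.8 kcal/mol; the step told here stands inside that range. The finer rule puts the reaction energy in free energy of a further step of the class at its electronic reaction energy less 16.5 kcal/mol, margin 0.7 kcal/mol, that range's farthest reach from its median; both margins are on the correction between the two kinds of energy, neither on the level's own error. Here the rule by the count of molecules yields 14.5 kcal/mol and the calculation 13.6 kcal/mol: a gap of 0.9 kcal/mol, inside that rule's margin of 2.0 kcal/mol. With the class known, 29.6 kcal/mol less 16.5 kcal/mol comes to 13.1 kcal/mol, which leaves 0.5 kcal/mol to the computed 13.6 kcal/mol, inside the class's margin of 0.7 kcal/mol; on this step the class's rule is the closer of the two. On the same geometries the more reliable ωB97M-V/def2-TZVP gives this step an electronic reaction energy of +18.8 kcal/mol.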